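The groups at the reacting atoms can be read from the drawing of the step: `C/[N+:2]([CH2-:4])=[CH:5]/c1ccc(F)cc1.C[C:7]#[CH:9]>>C[N:2]1[CH2:4][C:7](C)=[CH:9][C@@H:5]1c1ccc(F)cc1`. The step drawn here, read from left to right, is a 1,3-dipolar cycloaddition of an azomethine ylide to an alkyne.

What does the ylide carry at its reacting atoms? Its nitrogen, N2, bears a methyl group and the formal positive charge. C4 is a methylene end with the formal negative charge, joined to N2 by a single bond. C5 is joined to N2 by a double bond and carries one hydrogen and a para-fluorophenyl group.

What does the alkyne carry? C7 bears a methyl group, and C9 is the terminal carbon with one hydrogen. A triple bond joins the two.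

Which atoms meet? Two bonds form: C5-C9 joins the aryl-bearing carbon of the ylide to the hydrogen-bearing end of the alkyne, and C4-C7 joins the methylene end to the methyl-bearing carbon. C5-N2 drops to a single bond, and C9-C7 drops to a double bond.

What is new in the product, `C[C:7]1=[CH:9][C@H:5](c2ccc(F)cc2)[N:2](C)[CH2:4]1`? It has a five-membered ring, and C5 is now a stereocentre bearing hydrogen, the para-fluorophenyl group, N2 and C9.

Counted from the separated molecules: electronic energies, gas phase, geometries from B3LYP-D3(BJ)/def2-SVP throughout. At B3LYP-D3(BJ)/def2-SVP this step's barrier is 2.2 kcal/mol, at ωB97M-V/def2-TZVP 3.9 kcal/mol: a move by +1.7 kcal/mol. In its class, 209 steps computed alike, the same change comes to +2.8 kcal/mol in the median and to between +1.9 kcal/mol and +3.7 kcal/mol in eight of ten: this step lies under the lower end of that span. Take the barrier at B3LYP-D3(BJ)/def2-SVP of a next step computed alike and add the median of its class; the barrier at ωB97M-V/def2-TZVP should lie within 0.9 kcal/mol of that: no fewer than eight of ten counted steps lay within the allowance. Left as they are, this step's two barriers are 1.7 kcal/mol apart; the sum with the median, 5.0 kcal/mol, is 1.1 kcal/mol off, outside the allowance. The 209 steps counted include this step.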